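Question: how does `NC(=O)COC=O` fall apart into `[C-]#[O+]`, `C=O` and `NC=O`, and where on the path does each bond change?

Begin with the drawn structure, `O=[CH:8][O:2][CH2:4][C:6](=[O:5])[NH2:3]`. The formyl carbon C8 carries a hydrogen and a carbonyl oxygen and is bonded to the ester oxygen O2. O2 is bonded to the methylene carbon C4, and C4 to the amide carbon C6. C6 carries the carbonyl oxygen O5 and the amino nitrogen N3. To reach the three products, N3-C8 forms, while O2-C8 breaks, N3-C6 breaks and C6-C4 breaks. C4-O2 rises to a double bond in the formaldehyde fragment. C6-O5 rises to a triple bond as C6 and O5 leave as carbon monoxide, and N3 ends up on C8 in formamide. The reacting atoms N3, C8, O2, C4 and C6 form a ring of five atoms in the transition state.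

What would one expect from the structures alone? The forecaster reasoned that the amide nitrogen would act as a weak nucleophile toward the formyl carbon. It reasoned that a partial bond from nitrogen to that carbon should build up while the ester oxygen still holds on, so that N3-C8 would change before O2-C8. The forecaster argued that the release of the ester oxygen would then drive the scissions that expel carbon monoxide. The forecaster pictured a path in two stages through one saddle, with the formyl transfer expected to come before the flying apart of the fragments. The forecaster held that the transition state should be late, since much reorganisation would have to pile up ahead of any payoff. The forecaster expected a barrier above that of ordinary carbonyl substitutions.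

Now along the path. Two conventions are needed: energies are given in electronic energy at B3LYP-D3(BJ)/def2-SVP in the gas phase, unless something else is named, and a barrier is counted from the minimum at the reactant end of the path; and the charges are IAO charges and the bond orders are of Wiberg's kind, in the IAO basis.

The place to look in the middle of the stretch is the formyl carbon, between its new partner and its old one, and beside it the amide carbon with its neighbours: 50% into the stretch of the path in which the bonds change, the electronic energy at B3LYP-D3(BJ)/def2-SVP in the gas phase stands at 66.4 kcal/mol above the minimum at the reactant end of the path; N3-C8 is 1.53 Å long (bond order 0.83), C6-C4 is 1.53 Å long (0.94), O2-C8 is 2.01 Å long (0.35), N3-C6 is 1.72 Å long (0.65).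

Where does the transition state lie? The calculation gives its place directly: the transition state lies at 63% of the stretch of the path in which the bonds change. On that position, the blind forecast that the transition state would be late holds: judged by how far the bond changes have come, the transition state is late. The climb to it comes out as a barrier of 70.7 kcal/mol in electronic energy above the minimum at the reactant end of the path at B3LYP-D3(BJ)/def2-SVP in the gas phase. Beside it stands a barrier of 71.1 kcal/mol in electronic energy above the minimum at the reactant end of the path at ωB97M-V/def2-TZVP//B3LYP-D3(BJ)/def2-SVP in the gas phase. On the height, the blind forecast of 55.0 kcal/mol for the barrier in electronic energy above the minimum at the reactant end of the path at B3LYP-D3(BJ)/def2-SVP in the gas phase came out 15.7 kcal/mol too low.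

Beyond the saddle the bond to watch is the carbon-carbon bond between the methylene group and the departing carbon monoxide: 74% into the stretch of the path in which the bonds change, the electronic energy at B3LYP-D3(BJ)/def2-SVP in the gas phase stands at 66.9 kcal/mol above the minimum at the reactant end of the path; N3-C8 is 1.41 Å long (bond order 1.07), C6-C4 is 1.85 Å long (0.51), O2-C8 is 2.35 Å long (0.08), N3-C6 is 2.18 Å long (0.23).

Do the bonds change one after the other? For the carbon-carbon bond the calculation gives an order: along the path C6-C4 lags behind N3-C8, and along the path C6-C4 lags behind O2-C8. Likewise, along the path N3-C6 changes before C6-C4. At the formyl carbon, N3-C8 reaches half of its change at 35% of the stretch of the path in which the bonds change, and O2-C8 reaches half of its change at 37% of that stretch. On their sequence, the blind forecast that N3-C8 would change before O2-C8 along the path stays open: the calculation does not settle it. On the shape of the path, the forecast that the path would run in two stages does not hold: the path runs in one stage.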